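Two molecules stand on the left of the reaction as drawn, `C[c:6]1[cH:3][cH:5]c(=O)o[cH:1]1.FC(F)[C:8]#[CH:4]>>C[C:6]1=[CH:3][C@@H:5]2C(=O)O[C@H:1]1[C:8](C(F)F)=[CH:4]2`, and the groups on or next to their reacting atoms can be read off directly. As drawn, from left to right, this step is a Diels-Alder reaction of a 2-pyrone with an alkyne. In the pyrone `C[c:6]1[cH:3][cH:5]c(=O)o[cH:1]1`, C1 carries one hydrogen and is bonded to the ring oxygen; its other ring neighbour is C6, which bears the methyl group. C5 also carries one hydrogen and is bonded to the ring carbonyl carbon. C3, with one hydrogen of its own, links C5 to C6. In the alkyne `FC(F)[C:8]#[CH:4]`, C8 bears the difluoromethyl group, and C4 is the terminal carbon with its one hydrogen. Two bonds form: C5-C4 and C1-C8. The terminal alkyne carbon joins the pyrone carbon next to the carbonyl carbon, and the substituted alkyne carbon joins the pyrone carbon next to the ring oxygen. Written with localised bonds, the pyrone has double bonds at C5-C3 and C6-C1, and each drops to a single bond. C3-C6, a single bond in that drawing, rises to a double bond. The triple bond C4-C8 drops to a double bond. The product `C[C:6]1=[CH:3][C@@H:5]2C(=O)O[C@H:1]1[C:8](C(F)F)=[CH:4]2` holds a new six-membered all-carbon ring, made up of C1, C6, C3, C5, C4 and C8, and the ring oxygen and carbonyl group of the pyrone now bridge C1 and C5. Each of these two bridgehead carbons bears one hydrogen; the methyl group remains on C6 and the difluoromethyl group on C8. On geometries from B3LYP-D3(BJ)/def2-SVP throughout: electronic energies in the gas phase, with barriers from the separated molecules. This step's barrier reads 23.0 kcal/mol at B3LYP/def2-SVP and 14.3 kcal/mol at B3LYP-D3(BJ)/def2-SVP, a move by -8.7 kcal/mol. Its class, 163 steps computed alike, has a median of -9.9 kcal/mol for that change, with eight of ten from -11.0 kcal/mol to -8.7 kcal/mol: this step lies at the upper edge of that span. In eight of ten or more of these steps the class's median, added to the barrier at B3LYP/def2-SVP, gave the barrier at B3LYP-D3(BJ)/def2-SVP to within 1.2 kcal/mol: on a next step of the class computed alike allow for that much. For this step too the sum came within the allowance: 13.1 kcal/mol, 1.2 kcal/mol from its barrier at B3LYP-D3(BJ)/def2-SVP; with nothing added the two barriers lie 8.7 kcal/mol apart; this step is itself among the 163 steps counted.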